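The bonds to be made in `Br/[CH:8]=[CH:9]/[CH:2]=[CH2:7].O=[N+]([O-])[C:5]#[C:6]C(F)(F)F>>O=[N+]([O-])[C:5]1=[C:6](C(F)(F)F)[C@H:8](Br)[CH:9]=[CH:2][CH2:7]1` are C7-C5 and C8-C6. As drawn, from left to right, this step is a Diels-Alder reaction with an alkyne as the dienophile.

What are the two molecules? The diene `Br/[CH:8]=[CH:9]/[CH:2]=[CH2:7]` is a chain of four carbons: C7 is a methylene end, and the other end, C8, carries a bromine atom and one hydrogen. The alkyne `O=[N+]([O-])[C:5]#[C:6]C(F)(F)F` has its triple bond between C5 and C6; C5 carries a nitro group and C6 a trifluoromethyl group.

What has to be broken? No pair of bonded atoms comes apart. C5-C6 drops to a double bond. In the diene, C7-C2 and C9-C8 each drop to a single bond, and C2-C9 rises to a double bond.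

What is new in the product? The structure `O=[N+]([O-])[C:5]1=[C:6](C(F)(F)F)[C@H:8](Br)[CH:9]=[CH:2][CH2:7]1` has a six-membered carbon ring, closed by the two new bonds. C7 is now a ring methylene joined to C5, which keeps the nitro group. C8, a stereocentre as drawn, bears bromine, hydrogen and the bond to C6, which keeps the trifluoromethyl group.

Gas phase, electronic energies, barriers from the separated molecules; the geometries come from B3LYP-D3(BJ)/def2-SVP. +0.3 kcal/mol: by so much this step's barrier moves from M06-2X/def2-TZVP, 11.3 kcal/mol, to ωB97M-V/def2-TZVP, 11.6 kcal/mol. In its class 377 steps are computed alike, median move +0.2 kcal/mol; the middle eight tenths reach from -0.3 kcal/mol to +0.7 kcal/mol: this step lies inside that span. Little comes from the class's median move, +0.2 kcal/mol, so look to the allowance; for a next step of this class computed alike, add the class's median to its barrier at M06-2X/def2-TZVP and allow 0.5 kcal/mol either way for the barrier at ωB97M-V/def2-TZVP: of the steps counted, eight of ten or more bear that out. Left as they are, this step's two barriers are 0.3 kcal/mol apart; with the median added the sum reads 11.5 kcal/mol and misses by 0.1 kcal/mol: within the allowance. The 377 steps counted include this step.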